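The forecaster thought first of the drawing itself: two small molecules on the left and one on the right. I write it down before I say anything else: `CN=[C:9]=[N:5]C.Clc1ccc([C:4](=[O:8])[OH:3])cc1>>C/N=[C:9](/[NH:5]C)[O:8][C:4](c1ccc(Cl)cc1)=[O:3]`. As drawn, from left to right, this step is an addition of a carboxylic acid to a carbodiimide over a ring of six, giving the O-acylisourea. Partner A is `CN=[C:9]=[N:5]C`, which bears N5 and C9, and partner B is `[O:8]=[C:4]([OH:3])c1ccc(Cl)cc1`, which bears O3, C4, H3 and O8. I read the atoms off the drawing. C9 is the central carbon, with a double bond to N5 and a double bond to the other nitrogen. Each nitrogen carries a methyl group. In the acid, C4 carries the carbonyl oxygen O8 and the hydroxyl oxygen O3, and O3 holds H3. The aryl ring carries a chlorine para to C4. Three drawn bonds change: N5-H3 forms, C9-O8 forms, O3-H3 breaks.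

Now I follow the forecaster. The forecaster pictured both events happening together in one cyclic arrangement. The forecaster reasoned that this ring should let the proton travel a nearly straight path. The forecaster thought the chlorine should make the proton transfer a little easier. The forecaster reasoned that the same chlorine should make O8 a slightly poorer nucleophile. The forecaster concluded that these two effects should largely cancel. The forecaster argued that the free-energy barrier should carry an entropic penalty for bringing two molecules into an ordered ring. From all this it guessed a figure for the barrier. The new C9-O8 bond was expected to be on its way but still long at the saddle point. The proton was expected to have left O3 only partly, with O3-H3 stretched. The forecaster judged that the joint motion of heavy atom and proton should make the transition state central.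

That is the whole forecast. I turn to the calculation and take one question at a time. I need the energy convention settled. What follows is free energy (harmonic, 1 atm) at ωB97M-V/def2-TZVP on geometries from B3LYP-D3(BJ)/def2-SVP in the gas phase wherever nothing else is named, with each barrier counted from the separated molecules.

Which orbital pair do I check? I start with the HOMO of partner A at -6.7 eV at B3LYP-D3(BJ)/def2-SVP and the LUMO of partner B at -1.7 eV at B3LYP-D3(BJ)/def2-SVP. The opposite pair is the HOMO of partner B at -7.1 eV at B3LYP-D3(BJ)/def2-SVP and the LUMO of partner A at 0.8 eV at B3LYP-D3(BJ)/def2-SVP. The gap from the HOMO of partner B to the LUMO of partner A at B3LYP-D3(BJ)/def2-SVP, 7.9 eV, is larger than the gap from the HOMO of partner A to the LUMO of partner B at B3LYP-D3(BJ)/def2-SVP, 5.0 eV. I commit to that pair and move on.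

What does the whole step yield? I note a reaction energy in free energy (harmonic, 1 atm) between the separate, relaxed molecules of the two sides at ωB97M-V/def2-TZVP//B3LYP-D3(BJ)/def2-SVP in the gas phase that comes to -3.9 kcal/mol.

How high is the pass? The step has a barrier of 15.9 kcal/mol in free energy (harmonic, 1 atm) above the separated molecules at ωB97M-V/def2-TZVP//B3LYP-D3(BJ)/def2-SVP in the gas phase. The blind forecast of 21.0 kcal/mol for the barrier in free energy (harmonic, 1 atm) above the separated molecules at ωB97M-V/def2-TZVP//B3LYP-D3(BJ)/def2-SVP in the gas phase came out 5.1 kcal/mol too high.

What does reaching the saddle point ask of each molecule? The electronic distortion energy of partner A at B3LYP-D3(BJ)/def2-SVP in the gas phase, 14.3 kcal/mol, is smaller than that of partner B, 45.3 kcal/mol. Set against that cost stands an electronic interaction energy of -59.9 kcal/mol between the two distorted partners at the transition state at B3LYP-D3(BJ)/def2-SVP in the gas phase.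

Now the geometry, one bond at a time. I begin with the carbon-oxygen bond that the step creates. In the finished molecule I note a C9-O8 distance of 1.41 Å at the product end of the path. The optimised saddle structure has a C9-O8 distance of 2.11 Å at the transition state. The forecast of 1.95 Å for C9-O8 came out 0.16 Å too short.

Then the proton and the oxygen it departs from. I start from an O3-H3 distance of 1.00 Å at the reactant end of the path. The saddle structure has an O3-H3 distance of 1.38 Å at the transition state. As for this stretch, the forecast of 1.15 Å for O3-H3 came out 0.23 Å too short.

The proton's new partner is N5. I note an N5-H3 distance of 1.14 Å and, in the finished molecule, an N5-H3 distance of 1.02 Å at the product end of the path.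

Lengths alone leave me short of a full account, so I need electron counts. By bond order is meant the Wiberg bond order in the IAO basis, by charge the IAO charge, at B3LYP-D3(BJ)/def2-SVP. On C9 I find a charge of 0.34 e on C9 at the reactant end of the path and then a charge of 0.41 e on C9 at the transition state. On H3 I find a charge of 0.34 e on H3 at the reactant end of the path and then a charge of 0.30 e on H3 at the transition state.

Next come the bonds themselves. The saddle structure carries an N5-H3 bond order of 0.58, a C9-O8 bond order of 0.22 and an O3-H3 bond order of 0.29. The neighbouring bonds carry a C4-O3 bond order of 1.42, an O8-C4 bond order of 1.44 and an N5-C9 bond order of 1.49.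

How far has each change gone? N5-H3 stands at 63% of its change in bond order. C9-O8 stands at 24% of its change in bond order. O3-H3 stands at 64% of its change in bond order. Along the path O3-H3 and N5-H3 change together. Along the path C9-O8 lags behind N5-H3. I also note a synchronicity of 0.74 at the transition state. The three forming and breaking bonds have made 50% of their change in bond order on average at the transition state. On the place of this structure along the path: the blind forecast that the transition state would be central holds: the transition state is central.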